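Let us put the step on the board: `CC/[CH:6]=[N+:2](/C)[O-:5].C[C:3](C)=[CH:9]C(F)F>>CC[C@@H:6]1[N:2](C)[O:5][C:3](C)(C)[C@@H:9]1C(F)F`. Look at the left side first. C6 carries an ethyl group and a hydrogen and is double-bonded to N2. N2 carries a methyl group and O5, with a formal positive charge on N2 and a formal negative charge on O5. On the partner, C3 carries two methyl groups, and C9 carries a difluoromethyl group and a hydrogen. On the right side, C6-C9 and O5-C3 are new bonds. C6-N2 drops to a single bond, and C9-C3 drops to a single bond.

The step drawn here, read from left to right, is a 1,3-dipolar cycloaddition of a nitrone to an alkene.

What should we look for? The forecaster reasoned that the two methyl groups on C3 would make the O5-C3 bond harder to form. The forecaster argued that the difluoromethyl group on C9 would withdraw electron density and offer only a moderate frontier-orbital match. Both effects should lift the barrier a little. The forecaster reasoned that the step should release energy because two sigma bonds would replace two pi bonds and a ring would form. The forecaster thought that losing the charge separation of the nitrone would add to the driving force.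

Now we need a convention: unless something else is named, an energy here is an electronic energy at ωB97M-V/def2-TZVP on geometries from B3LYP-D3(BJ)/def2-SVP in the gas phase and a barrier is counted from the separated molecules. The saddle point we follow is the exo one. For that structure the calculation gives a 13.6 kcal/mol barrier above the separated molecules, in electronic energy at ωB97M-V/def2-TZVP//B3LYP-D3(BJ)/def2-SVP in the gas phase. The blind forecast of 15.5 kcal/mol for the barrier in electronic energy above the separated molecules at ωB97M-V/def2-TZVP//B3LYP-D3(BJ)/def2-SVP in the gas phase proved 1.9 kcal/mol too high, which counts as a hit.

Where does the count start? We can also start from the complex that the two partners form. The same saddle point then carries a 21.8 kcal/mol barrier above the complex of the two partners, in electronic energy at ωB97M-V/def2-TZVP//B3LYP-D3(BJ)/def2-SVP in the gas phase. For the distance between the two zeros, counted from the complex of the two partners the barrier in electronic energy at B3LYP-D3(BJ)/def2-SVP in the gas phase is 11.2 kcal/mol higher than counted from the separated molecules. One caution: in a basis of this size each partner borrows the other's basis functions once the two are close, which lowers the complex and the transition state by a few kcal/mol against the separated molecules (basis-set superposition).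

Now we turn to the level of theory. Keeping the structures of the saddle point and of the minima on both sides as B3LYP-D3(BJ)/def2-SVP gave them, the barrier in electronic energy above the separated molecules in the gas phase is 7.4 kcal/mol at B3LYP-D3(BJ)/def2-SVP, 11.9 kcal/mol at M06-2X/6-311+G(d,p), 9.6 kcal/mol at ωB97X-D/def2-SVP, 16.2 kcal/mol at ωB97X-D/def2-TZVP and 13.6 kcal/mol at ωB97M-V/def2-TZVP. We hold three of these against the level that made the geometries. For the first comparison, from B3LYP-D3(BJ)/def2-SVP to M06-2X/6-311+G(d,p)//B3LYP-D3(BJ)/def2-SVP the barrier, counted from the separated molecules, rises by 4.5 kcal/mol; both barriers are in electronic energy in the gas phase. Next, from B3LYP-D3(BJ)/def2-SVP to ωB97X-D/def2-SVP//B3LYP-D3(BJ)/def2-SVP the barrier, counted from the separated molecules, rises by 2.2 kcal/mol; both barriers are in electronic energy in the gas phase. Finally, from B3LYP-D3(BJ)/def2-SVP to ωB97X-D/def2-TZVP//B3LYP-D3(BJ)/def2-SVP the barrier, counted from the separated molecules, rises by 8.8 kcal/mol; both barriers are in electronic energy in the gas phase.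

Where does the step lead? In the calculation the path ends with a reaction energy of -25.5 kcal/mol between the minima at the two ends of the path, in electronic energy at ωB97M-V/def2-TZVP//B3LYP-D3(BJ)/def2-SVP in the gas phase. The computed path also shows a reaction energy of -19.8 kcal/mol between the minima at the two ends of the path, in electronic energy at B3LYP-D3(BJ)/def2-SVP in the gas phase. The computed step has a reaction energy of -33.8 kcal/mol between the separate, relaxed molecules of the two sides, in electronic energy at ωB97M-V/def2-TZVP//B3LYP-D3(BJ)/def2-SVP in the gas phase. The blind forecast of -31.0 kcal/mol for the reaction energy in electronic energy between the separate, relaxed molecules of the two sides at ωB97M-V/def2-TZVP//B3LYP-D3(BJ)/def2-SVP in the gas phase proved 2.8 kcal/mol too high.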